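The forecaster could see the structures, the bonds that change, the level and the medium, and it could see no number of the calculation. The reaction as drawn is `Cl[C:4]1=[CH:1]C[CH:9]=[CH:8]1.C/[N:7]=[CH:6]/c1ccncc1>>C[N:7]1[C@H:1]2C[C@H:9]([CH:8]=[C:4]2Cl)[C@@H:6]1c1ccncc1`. The step drawn here, read from left to right, is a hetero-Diels-Alder reaction of a diene with a heterodienophile. Partner A is `Cl[C:4]1=[CH:1]C[CH:9]=[CH:8]1`, which bears C1, C4, C8 and C9, and partner B is `C/[N:7]=[CH:6]/c1ccncc1`, which bears C6 and N7.

What do the drawings settle? Partner A is a ring of five carbon atoms with chlorine on C4, and partner B has a methyl group on N7 and a pyridyl group on C6. Two bonds form, C9-C6 and C1-N7. C6-N7 drops to a single bond, C4-C1 and C9-C8 drop to single bonds, and C8-C4 rises to a double bond.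

How reactive should the partners be? The forecaster reasoned that the imine should be a mild electrophile, since no protonation or coordination would activate it. It expected the pyridyl group on C6 to help a little. The forecaster thought the locked ring diene would be reactive. It concluded that a neutral imine in the gas phase should face a barrier noticeably above that of an all-carbon analogue.

How should the two new bonds compare? The forecaster reasoned that the chlorine on C4 would push electron density mainly onto C1. It reasoned that this terminus would bond to nitrogen, while the electrophilic carbon C6 would bond to the less enriched terminus C9. The forecaster argued that this polarity mismatch would work against strong charge transfer. It thought that bonding between C9 and C6 would be the more favorable interaction. It reasoned that the nitrogen lone pair and the methyl group would add resistance at C1-N7. It expected the carbon-nitrogen distance to be slightly longer than the carbon-carbon distance. The forecaster concluded that the transition state should sit near the middle of the path, and it expected both forming bonds to be still long.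

What does the saddle point look like? The transition state is endo, and its reacting atoms form a ring of six atoms. For the carbon-carbon bond, the calculation has C9-C6 at 1.58 Å at the product end of the path and C9-C6 at 2.27 Å at the transition state. The forecast of 2.15 Å for C9-C6 proved 0.12 Å too short, which counts as a hit. On the nitrogen side, the optimised structure shows C1-N7 at 1.49 Å at the product end of the path and C1-N7 at 1.96 Å at the transition state. The forecast of 2.28 Å for C1-N7 proved 0.32 Å too long. The guess that the carbon-nitrogen distance would be slightly longer than the carbon-carbon distance does not hold: it is the shorter of the two.

How far along the path does this structure stand? The bond orders are of Wiberg's kind, in the IAO basis and the charges are IAO charges, at B3LYP-D3(BJ)/def2-SVP. The computed saddle point carries a bond order of 0.36 for C9-C6 at the transition state and a bond order of 0.49 for C1-N7. C9-C6 has made 38% of its change in bond order, and C1-N7 has made 51% of its change in bond order. On average the two forming bonds stand at 44% of their change in bond order. The blind forecast that the transition state would be central holds: this is a central transition state.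

Which frontier orbitals lie nearest each other? The gap from the HOMO of partner A to the LUMO of partner B at B3LYP-D3(BJ)/def2-SVP, 4.4 eV, is smaller than the gap from the HOMO of partner B to the LUMO of partner A at B3LYP-D3(BJ)/def2-SVP, 6.1 eV.

What does the step cost? Unless something else is named, barriers are counted from the separated molecules and given in electronic energy, in the gas phase, at ωB97M-V/def2-TZVP//B3LYP-D3(BJ)/def2-SVP. For the whole step, the calculation arrives at a reaction energy that comes to -16.7 kcal/mol between the separate, relaxed molecules of the two sides, in electronic energy at ωB97M-V/def2-TZVP//B3LYP-D3(BJ)/def2-SVP in the gas phase. At the saddle point, the 23.2 kcal/mol of electronic energy to distort partner A, the 13.5 kcal/mol of electronic energy to distort partner B and the electronic interaction energy of -17.4 kcal/mol between them add up to the barrier of 19.3 kcal/mol in electronic energy above the separated molecules at B3LYP-D3(BJ)/def2-SVP in the gas phase. For the barrier itself, with the saddle point and the minima on both sides kept as optimised at B3LYP-D3(BJ)/def2-SVP, the barrier in electronic energy above the separated molecules in the gas phase comes to 19.3 kcal/mol at B3LYP-D3(BJ)/def2-SVP, 32.4 kcal/mol at B3LYP/6-31G(d), 22.5 kcal/mol at M06-2X/6-311+G(d,p), 23.0 kcal/mol at ωB97X-D/def2-SVP and 24.9 kcal/mol at ωB97M-V/def2-TZVP. The blind forecast of 26.0 kcal/mol for the barrier in electronic energy above the separated molecules at ωB97M-V/def2-TZVP//B3LYP-D3(BJ)/def2-SVP in the gas phase proved 1.1 kcal/mol too high, which counts as a hit.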